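A: Here is the acetamido member as drawn: `CC(=O)Nc1c[cH:11][cH:9][cH:5][c:7]1[O:12][CH2:6][CH:13]=[CH2:8]>>CC(=O)NC1=C[CH:11]=[CH:9][C@@H:5]([CH2:8][CH:13]=[CH2:6])[C:7]1=[O:12]`. The allyl group hangs on O12, and O12 sits on the ring carbon C7. C7 has two ring neighbours: C5, which carries a hydrogen, and the carbon that bears the acetamido group.

B: And the partner in the pair?

A: It is `CC(=O)OC[c:2]1[c:7]([O:12][CH2:6][CH:13]=[CH2:8])[cH:5][cH:9][cH:11][cH:4]1>>CC(=O)OC[C:2]1=[CH:4][CH:11]=[CH:9][C@@H:5]([CH2:8][CH:13]=[CH2:6])[C:7]1=[O:12]`. Here C2 is the neighbour of C7, and it bears the acetoxymethyl group. The allyl ether part is the same in both.

B: What changes in the bonds as drawn?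

A: C5-C8 forms and O12-C6 breaks. C7-O12 rises to a double bond. C6-C13 rises to a double bond, and C13-C8 drops to a single bond.

B: So the varied group stands on no atom that gains or loses one of the two drawn bonds?

A: Right. It stands on a ring neighbour of C7, on the side away from C5.

B: What would one expect from those structures?

A: The forecaster reasoned that a group feeding electron density into the ring and interacting with the developing carbonyl oxygen should lower the barrier. It expected the acetamido group to do both through its nitrogen lone pair and its amide hydrogen near O12. It thought the acetoxymethyl group would behave like an alkyl spectator. The forecaster concluded that the acetamido member would have the lower barrier. It guessed the size of that gap as well.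

B: Then the energies.

A: What follows is electronic energy at ωB97M-V/def2-TZVP on geometries from B3LYP-D3(BJ)/def2-SVP in the gas phase, with each barrier counted from the reactant at its lowest located minimum, wherever nothing else is named. On the ordering of the two members, the blind forecast that the acetamido member would have the lower barrier holds: the barrier in electronic energy above the reactant at its lowest located minimum at ωB97M-V/def2-TZVP//B3LYP-D3(BJ)/def2-SVP in the gas phase for the acetoxymethyl member, 38.2 kcal/mol, is higher than that for the acetamido member, 36.0 kcal/mol.

B: And the size of the gap?

A: The blind forecast of 2.0 kcal/mol for the gap by which the acetamido member would lie below the other, both barriers taken in electronic energy above the reactant at its lowest located minimum at ωB97M-V/def2-TZVP//B3LYP-D3(BJ)/def2-SVP in the gas phase, came out 0.2 kcal/mol too small, which counts as a hit. In the calculation, the barrier in electronic energy above the reactant at its lowest located minimum at ωB97M-V/def2-TZVP//B3LYP-D3(BJ)/def2-SVP in the gas phase of the acetoxymethyl member lies 2.2 kcal/mol above that of the acetamido member.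

B: What about the transition states themselves? O12 sits on C7, so I would ask about O12-C6 and then about C5-C8.

A: Those two bonds need a definition of the measures. The charges are IAO charges and the bond orders are of Wiberg's kind, in the IAO basis, at B3LYP-D3(BJ)/def2-SVP. Within each member, at the transition state of the acetamido member, C5-C8 is less advanced than O12-C6, and at the transition state of the acetoxymethyl member, C5-C8 is less advanced than O12-C6.

B: And member against member, bonds and reacting atoms?

A: Set side by side, the two members are about the same in the share of its change in bond order that C5-C8 has made, the share of its change in bond order that O12-C6 has made, the charge on C5, the charge on O12, the charge on C6 and the charge on C8, all at the transition state.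

B: Where on the path does the saddle point lie?

A: On that question, the transition state is central in both members.

B: Where does the step end? In `[CH2:6]=[CH:13][CH2:8][C@@H:5]1[CH:9]=[CH:11]C=C(NC(C)=O)[C:7]1=[O:12]`, C7 is a carbonyl carbon and C5 carries the allyl group.

A: For the two products, the reaction energy in electronic energy between the reactant and the product, each at its lowest located minimum at ωB97M-V/def2-TZVP//B3LYP-D3(BJ)/def2-SVP in the gas phase for the acetamido member, 5.1 kcal/mol, is lower than that for the acetoxymethyl member, 8.3 kcal/mol.

B: And with the energies taken from the method of the geometries alone?

A: There, the barrier in electronic energy above the reactant at its lowest located minimum at B3LYP-D3(BJ)/def2-SVP in the gas phase for the acetamido member, 29.4 kcal/mol, is lower than that for the acetoxymethyl member, 31.4 kcal/mol.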